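The forecaster could see the two structures, the bonds that change, the level and the medium, and it could see no number of the calculation. The drawings show two neutral molecules: partner A is `[H]/N=N/[C:9](=[O:7])O`, which bears O7 and C9, and partner B is `C[CH2:4][O:2]C`, which bears O2 and C4. O2-C9 forms, C4-O7 forms, C4-O2 breaks, and C9-O7 drops to a single bond. The reacting atoms C9, O7, C4 and O2 make a ring of four atoms at the transition state. The drawings leave open how high that point lies and how far each bond has come when the system gets there.

How high should the step be? The forecaster reasoned that no charge and no catalyst would help it. It expected the carbonyl pi bond and a strong carbon-oxygen sigma bond to break in one concerted motion. The forecaster judged that the carbonyl oxygen would be a poor nucleophile and that the ether carbon would be a poor electrophile. It expected C4 to pass through an inverted arrangement with two partial bonds. The forecaster thought that the groups on C9 would do nothing to lower the cost of breaking the ether bond at C4. The ethyl and methyl groups were also expected to matter little. The forecaster concluded that this exchange would be expensive and put a figure on its barrier.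

What should the saddle point look like? The forecaster pictured C4 near the midpoint of its transfer. It expected the bond from C4 to O7 to be slightly longer than the bond from C4 to O2, since the carbonyl oxygen should be the weaker nucleophile. The forecaster reasoned that breaking and forming would be roughly balanced, and that O2-C9 would be only partly formed. It concluded that the transition state would be central.

What does the step cost in the calculation? Barriers are counted from the complex of the two partners; unless something else is named they are given in electronic energy, in the gas phase, at ωB97M-V/def2-TZVP//B3LYP-D3(BJ)/def2-SVP. Bending the two partners into their saddle-point shapes has its price, and the electronic distortion energy of partner A at B3LYP-D3(BJ)/def2-SVP in the gas phase, 30.0 kcal/mol, is smaller than that of partner B, 64.3 kcal/mol. Set against that stands an electronic interaction energy of -31.0 kcal/mol between the two distorted partners at the transition state at B3LYP-D3(BJ)/def2-SVP in the gas phase. For the height of the saddle point itself, with the saddle point and the minima on both sides kept as optimised at B3LYP-D3(BJ)/def2-SVP, the barrier in electronic energy above the complex of the two partners in the gas phase comes to 71.7 kcal/mol at B3LYP-D3(BJ)/def2-SVP, 75.2 kcal/mol at M06-2X/def2-TZVP and 71.9 kcal/mol at ωB97M-V/def2-TZVP. The blind forecast of 52.0 kcal/mol for the barrier in electronic energy above the complex of the two partners at ωB97M-V/def2-TZVP//B3LYP-D3(BJ)/def2-SVP in the gas phase came out 19.9 kcal/mol too low. The balance of the whole step is a reaction energy in electronic energy between the minima at the two ends of the path at ωB97M-V/def2-TZVP//B3LYP-D3(BJ)/def2-SVP in the gas phase that comes to -0.5 kcal/mol.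

Which frontier orbitals lie closest across the two partners? The gap from the HOMO of partner B to the LUMO of partner A at B3LYP-D3(BJ)/def2-SVP, 3.8 eV, is smaller than the gap from the HOMO of partner A to the LUMO of partner B at B3LYP-D3(BJ)/def2-SVP, 9.1 eV.

What does the optimised saddle point look like? It is a true saddle point, with a single imaginary frequency of 530i cm-1. Take the bond that breaks. The path begins with C4-O2 at 1.42 Å at the reactant end of the path, and the saddle point has C4-O2 at 2.15 Å at the transition state. The forecast of 1.95 Å for C4-O2 came out 0.20 Å too short.

Now the new bond on O7. The path ends with C4-O7 at 1.43 Å at the product end of the path, and the saddle point has C4-O7 at 2.25 Å at the transition state. The forecast of 2.05 Å for C4-O7 came out 0.20 Å too short. The third changing bond appears at the saddle point as O2-C9 at 1.53 Å, and the path ends with O2-C9 at 1.39 Å at the product end of the path.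

The last question needs one definition: the charges are IAO charges and the bond orders are of Wiberg's kind, in the IAO basis, at B3LYP-D3(BJ)/def2-SVP. How far has each bond come at the saddle point? The computed values are a bond order of 0.69 for O2-C9 at the transition state, a bond order of 0.30 for C4-O7 and a bond order of 0.35 for C4-O2. Bond by bond, O2-C9 has made 72% of its change in bond order. Next, C4-O7 has made 33% of its change in bond order. For the breaking bond, C4-O2 has made 64% of its change in bond order. The three forming and breaking bonds have made 56% of their change in bond order on average, with a synchronicity of 0.79 at the transition state. The blind forecast that the transition state would be central holds: the saddle point is central.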